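The forecaster thought of the six-membered ring and its two methylene carbons. I write the step down as `CO[C:5]1=[CH:6][CH2:1][CH:2]=[C:9](C)[CH2:7]1>>CO[c:5]1[cH:6][cH:1][cH:2][c:9](C)[cH:7]1.[H][H]`. The step drawn here, read from left to right, is a loss of dihydrogen from a cyclohexa-1,4-diene to an arene.

I read the drawing and commit to what it shows. The ring has six carbons. C1 carries H1 and C7 carries H7, and those two are the methylene carbons. The methoxy group stands on C5 and the methyl group stands on C9. The double bonds of the diene are drawn at C5-C6 and C9-C2. H1-C1 and C7-H7 break, and H1-H7 forms.

Now I follow the forecast. The forecaster reasoned that both carbon-hydrogen bonds would break in one motion while the new hydrogen-hydrogen bond formed. It reasoned that the electrons would move in one closed cycle and that no intermediate would be needed. The forecaster argued that the gain of the arene ring would roughly balance the cost of trading two carbon-hydrogen bonds for one hydrogen-hydrogen bond. The step should then be close to thermoneutral. The transition state should therefore sit near the middle of the coordinate. Both breaking bonds should be clearly stretched at the saddle. The forecaster judged that the barrier would come from the cyclic array and from a hydrogen-hydrogen bond only partly formed at the saddle. The forecaster assumed that the methoxy group and the methyl group would act as donors and would lower the barrier slightly.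

I turn to the calculation. The saddle point it locates has a single imaginary frequency of 1477i cm-1. I ask what moves in that mode. H1-H7 makes up 49% of the stretching of the three forming and breaking bonds in the imaginary mode. H1-C1 makes up 24% of the stretching of the three forming and breaking bonds in the imaginary mode. C7-H7 makes up 27% of the stretching of the three forming and breaking bonds in the imaginary mode.

Now C1. The optimised reactant has H1-C1 measuring 1.11 Å at the reactant end of the path. The saddle point has H1-C1 measuring 1.51 Å at the transition state. The forecast of 1.44 Å for H1-C1 is 0.07 Å shorter than the calculated value and counts as a hit.

Now C7, on the other side of the ring. In the reactant I find C7-H7 measuring 1.11 Å at the reactant end of the path. The saddle point carries C7-H7 measuring 1.50 Å at the transition state. The forecast of 1.47 Å for C7-H7 is 0.03 Å shorter than the calculated value and counts as a hit.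

What about the two leaving hydrogens? The saddle point holds H1-H7 measuring 1.04 Å. Next comes H1-H7 measuring 0.76 Å at the product end of the path.

How far has each bond come? I need a yardstick for that. Bond orders are Wiberg bond orders in the IAO basis and charges are IAO charges, at B3LYP-D3(BJ)/def2-SVP. The saddle point has a bond order of 0.46 for H1-C1 at the transition state and a bond order of 0.46 for C7-H7. Beside them stands a bond order of 0.43 for H1-H7. H1-C1 has covered 51% of the way to its product bond order. C7-H7 has covered 50% of the way to its product bond order. H1-H7 has covered 43% of the way to its product bond order. The three forming and breaking bonds have made 48% of their change in bond order on average. The blind forecast that the transition state would be central holds: the saddle point is central.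

The ring bonds come next. Around C1 I see a bond order of 1.19 for C1-C6 at the transition state and a bond order of 1.19 for C1-C2. Around C7 I see a bond order of 1.15 for C5-C7 and a bond order of 1.17 for C7-C9. The two drawn double bonds stand at a bond order of 1.59 for C6-C5 and a bond order of 1.66 for C9-C2.

The hydrogens carry charge as well. The reactant has H1 with a charge of 0.13 e at the reactant end of the path and H7 with a charge of 0.14 e. The saddle point has H1 with a charge of 0.01 e at the transition state and H7 with a charge of 0.04 e.

I check the shape of the path. The path has a single stage, and along the path H1-C1 and C7-H7 change together.

Only the energies remain. The level is ωB97M-V/def2-TZVP//B3LYP-D3(BJ)/def2-SVP in the gas phase and the energies are given in electronic energy, unless something else is named; a barrier is counted from the reactant at its lowest located minimum. The balance of the two sides is a reaction energy of 4.7 kcal/mol in electronic energy between the separate, relaxed molecules of the two sides at ωB97M-V/def2-TZVP//B3LYP-D3(BJ)/def2-SVP in the gas phase. In electronic energy at this level, the step lies uphill of the forecaster's guess that it would be close to thermoneutral. For the climb itself, with the saddle point and the minima on both sides kept as optimised at B3LYP-D3(BJ)/def2-SVP, the barrier in electronic energy above the reactant at its lowest located minimum in the gas phase comes to 49.2 kcal/mol at B3LYP-D3(BJ)/def2-SVP, 54.3 kcal/mol at B3LYP/6-31G(d), 54.1 kcal/mol at M06-2X/def2-TZVP, 49.4 kcal/mol at PBE0-D3(BJ)/def2-TZVP and 53.2 kcal/mol at ωB97M-V/def2-TZVP. The blind forecast of 44.0 kcal/mol for the barrier in electronic energy above the reactant at its lowest located minimum at ωB97M-V/def2-TZVP//B3LYP-D3(BJ)/def2-SVP in the gas phase lies 9.2 kcal/mol under the calculated value.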